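Question: what happens to the bonds in `Clc1cccc([C:6](/[CH:4]=[CH:2]\[CH:9]=[CH2:3])=[O:8])c1>>Clc1cccc([C:6]2=[CH:4][CH:2]=[CH:9][CH2:3][O:8]2)c1`, what is the barrier of this step, and where does that barrier stand among steps of its class?

C6 is a ketone carbon: it carries O8 as its carbonyl oxygen, a benzene ring with chlorine meta to the point of attachment, and the open chain through C4. That chain runs C4, C2, C9, C3. C4 and C2 each bear one hydrogen and share a double bond, on which C6 and C9 stand cis. C9 bears one hydrogen, and C3 is a methylene end, double-bonded to C9.

The step drawn here, read from left to right, is a 6 pi electrocyclic ring closure.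

Six atoms take part: O8, C6, C4, C2, C9 and C3, in a row of three double bonds joined by two single bonds. O8 and C3 are the two ends of this row, and they are the atoms that join. C3-O8 forms, the one new bond of the step, and no bond breaks. C6-O8 drops to a single bond. C4-C6 rises to a double bond. C2-C4 drops to a single bond. C9-C2 rises to a double bond. C3-C9 drops to a single bond.

The product `Clc1cccc([C:6]2=[CH:4][CH:2]=[CH:9][CH2:3][O:8]2)c1` holds a new ring of six atoms, five carbons and one oxygen. The carbonyl group is gone, and O8 now links C3 and C6. C3 bears O8, C9 and its two hydrogens. C6 bears O8, C4 and the chlorinated benzene ring, which stays as drawn. C4, C2 and C9 each keep their one hydrogen.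

Counted from the reactant at its lowest located minimum: electronic energies, gas phase, geometries from B3LYP-D3(BJ)/def2-SVP throughout.

The barrier of this step: 23.3 kcal/mol at M06-2X/def2-TZVP; 22.4 kcal/mol at ωB97M-V/def2-TZVP; the move, -0.9 kcal/mol.

Its class, 171 steps computed alike, has a median of -0.4 kcal/mol for that change, with eight of ten from -1.0 kcal/mol to +0.2 kcal/mol: this step lies inside that span.

Between M06-2X/def2-TZVP and ωB97M-V/def2-TZVP the class's median move is small, -0.4 kcal/mol: on a next step of this class computed alike it is the allowance that counts: 0.6 kcal/mol around the barrier at M06-2X/def2-TZVP with the median added, as in eight of ten or more of these steps.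

Held against this step: the sum, 22.9 kcal/mol, lies 0.5 kcal/mol from the barrier at ωB97M-V/def2-TZVP, 22.4 kcal/mol: inside the allowance.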